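Start with what sits on the reacting atoms. In `[H]/[N:6]=[CH:5]\N` the carbon C5 carries an amino group and one hydrogen and is doubly bonded to N6, which bears a hydrogen of its own. In `C[CH2:9][NH:8][NH2:4]` the methylene carbon C9 has a methyl group on one side and N8 on the other; N8 is joined to the end nitrogen N4, and H4 is one of the hydrogens on N4. The products are `C[CH2:9][CH:5](N)[NH2:6]` and `[H]/[N:4]=[N:8]\[H]`. Reading the two sides against each other, C5-C9 forms and N6-H4 forms, while C9-N8 breaks and H4-N4 breaks. The drawn C5-N6 drops to a single bond, and N8-N4 rises to a double bond. The reacting atoms C5, N6, H4, N4, N8 and C9 make a ring of six atoms at the transition state.

What would one expect from these drawings alone? The forecaster reasoned that a hydrogen passing between two nitrogens should be the easy motion. A saturated carbon was expected to be the costly passenger, since it would have to stretch its old bond while the new one was still long. The forecaster thought the ethyl group could do nothing to soften that, and it reasoned that the barrier should be set by the carbon shift. The forecaster argued that H4 would leave N4 before C9 let go of N8, because the hydrogen shift should prime N8 to release the carbon. The forecaster pictured a path in two stages through one saddle point, with a hydrogen portion and then a carbon portion. The forecaster judged that the carbon motion would be only partly done at the saddle point, so it expected a central transition state.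

Now to the calculation, with its conventions up front: what follows is electronic energy at B3LYP-D3(BJ)/def2-SVP in the gas phase wherever nothing else is named, with each barrier counted from the complex of the two partners. For the bonds, charges are IAO charges and bond orders are Wiberg bond orders in the IAO basis.

The place to look is the top of the path, and there the four changing bonds around the ring. 46% into the stretch of the path in which the bonds change, the electronic energy at B3LYP-D3(BJ)/def2-SVP in the gas phase stands at 78.4 kcal/mol above the complex of the two partners; C5-C9 is 2.57 Å long (bond order 0.22), N6-H4 is 1.08 Å long (0.69), C9-N8 is 2.38 Å long (0.34), H4-N4 is 1.62 Å long (0.20). The climb to this point comes out as a 78.4 kcal/mol barrier in electronic energy above the complex of the two partners at B3LYP-D3(BJ)/def2-SVP in the gas phase. A single-point energy on the same geometry yields an 87.6 kcal/mol barrier in electronic energy above the complex of the two partners at ωB97M-V/def2-TZVP//B3LYP-D3(BJ)/def2-SVP in the gas phase. On the height, the blind forecast of 45.0 kcal/mol for the barrier in electronic energy above the complex of the two partners at B3LYP-D3(BJ)/def2-SVP in the gas phase came out 33.4 kcal/mol too low.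

Where along the bond changes does this top stand? The blind forecast that the transition state would be central does not hold: judged by how far the bond changes have come, the transition state is late.

Next comes the sequence of the bonds. For the hydrogen and the new carbon-carbon bond, along the path N6-H4 changes before C5-C9. For the ethyl carbon itself, along the path C9-N8 changes before C5-C9. The two breaking bonds: the blind forecast that H4-N4 would change before C9-N8 along the path has the bond orders at the top leaning in its favour: they put H4-N4 ahead, though it does not lead by enough on every measure for a firm call. As to the form of the path, the forecast that the path would run in two stages does not hold: the path has a single stage.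

What remains is the product end of the stretch, where the thing to check is how C9 stands between N8 and C5. 100% into the stretch of the path in which the bonds change, the electronic energy at B3LYP-D3(BJ)/def2-SVP in the gas phase stands at 57.6 kcal/mol above the complex of the two partners; C5-C9 is 1.84 Å long (bond order 0.83), N6-H4 is 1.02 Å long (0.87), C9-N8 is 2.85 Å long (0.02), H4-N4 is 1.94 Å long (0.05).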